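Start with what the drawing can vouch for. In `O=[C:3]=[CH:8]Cl` the carbon C8 bears a chlorine and one hydrogen, and it is joined by a double bond to C3, whose other neighbour is a doubly bonded oxygen. In `CC(C)(C)OC[CH:2]=[O:5]` the carbon C2 bears one hydrogen and the double bond to O5, and next to it stands a methylene group that leads through an ether oxygen to a tert-butyl group. The product `CC(C)(C)OC[C@@H:2]1[O:5][C:3](=O)[C@H:8]1Cl` has a four-membered ring. Its ring atoms are C2, C8, C3 and O5. Two bonds form: C8-C2 is a new bond, and C3-O5 is a new bond. C8-C3 drops to a single bond, and C2-O5 drops to a single bond.

What might be inferred from the structures alone? The forecaster reasoned that C3 would be the electrophilic centre and O5 the nucleophile. The forecaster pictured O5 adding to C3, with C8 then swinging round to close on C2. On this picture C3-O5 should change before C8-C2. The forecaster concluded that the path would run in two stages through one saddle point. It judged that the transition state would be central. The forecaster reasoned that the chlorine on C8 would make C3 more electrophilic and should lower the barrier somewhat. It guessed a figure for that barrier as well.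

Each of these claims needs a test. Four things have to be known: how high the climb goes, where its summit lies, how many stages the path has, and in what sequence the bonds change. Two conventions come in here. The level is B3LYP-D3(BJ)/def2-SVP in the gas phase and the energies are given in electronic energy, unless something else is named; a barrier is counted from the complex of the two partners. Bond orders are Wiberg bond orders in the IAO basis and charges are IAO charges.

The atoms to watch are the two pairs that the new bonds join, C8 with C2 and C3 with O5. Where do they stand on the climb? 25% into the stretch of the path in which the bonds change, the electronic energy at B3LYP-D3(BJ)/def2-SVP in the gas phase stands at 19.9 kcal/mol above the complex of the two partners; C8-C2 is 2.46 Å long (bond order 0.16), C3-O5 is 1.85 Å long (0.34).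

How high does the climb go? The calculation gives a 20.8 kcal/mol barrier in electronic energy above the complex of the two partners at B3LYP-D3(BJ)/def2-SVP in the gas phase. Beside it stands a 21.7 kcal/mol barrier in electronic energy above the complex of the two partners at ωB97M-V/def2-TZVP//B3LYP-D3(BJ)/def2-SVP in the gas phase. On the height of the climb, the blind forecast of 22.0 kcal/mol for the barrier in electronic energy above the complex of the two partners at B3LYP-D3(BJ)/def2-SVP in the gas phase was 1.2 kcal/mol too high, which counts as a hit.

Where on the path does the summit lie? The transition state comes at 31% of the stretch of the path in which the bonds change. The blind forecast that the transition state would be central does not hold: judged by how far the bond changes have come, the transition state is early.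

Is the summit all there is to see? Beyond it, the same two pairs of atoms are worth a second look. 49% into the stretch of the path in which the bonds change, the electronic energy at B3LYP-D3(BJ)/def2-SVP in the gas phase stands at 15.9 kcal/mol above the complex of the two partners; C8-C2 is 2.17 Å long (bond order 0.56), C3-O5 is 1.48 Å long (0.79).

How many stages does the path have, then? The blind forecast that the path would run in two stages does not hold: the path runs in one stage.

That leaves the sequence. Do the two new bonds change together or one after the other? One measure is where each reaches the midpoint of its change. C3-O5 reaches half of its change at 34% of the stretch of the path in which the bonds change. C8-C2 reaches half of its change at 45% of that stretch. Turning to the sequence of the two bonds, the blind forecast that C3-O5 would change before C8-C2 along the path has the numbers leaning in its favour: they put C3-O5 ahead, though not by enough on every measure for a firm call.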